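In `Fc1ccccc1[C:8]#[N+:9][CH-:3][C:2](C1CC1)=[O:5]>>Fc1ccccc1-[c:8]1[o:5][c:2](C2CC2)[cH:3][n:9]1` one bond has to be made, C8-O5, and none has to be broken outright. The step drawn here, read from left to right, is a ring closure of a C-acyl nitrile ylide to an oxazole. The remaining changes are redistributions along the chain that closes. In a Kekulé drawing of the product, C2-O5 drops to a single bond and C3-C2 rises to a double bond, while C8-N9, drawn as a triple bond in the reactant, becomes a bond of the ring. The reactant carries its formal charges on N9, positive, and on C3, negative. The groups next to the reacting atoms are easily read: C8 bears the fluorinated phenyl ring, and C2 bears the cyclopropyl group. The product as drawn holds a five-membered ring with one nitrogen and one oxygen in it.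

Three questions are open from the drawing alone. How far apart are C8 and O5 at the saddle point? How much of the new bond exists there, and what state are the other three bonds in? Does charge on the two atoms that meet change on the way there?

For the answers, by bond order is meant the Wiberg bond order in the IAO basis, by charge the IAO charge, at B3LYP-D3(BJ)/def2-SVP. The optimised saddle point has C8-O5 measuring 2.48 Å at the transition state, which compares with C8-O5 measuring 1.37 Å at the product end of the path. The new link there carries a bond order of 0.17 for C8-O5 at the transition state, and C8-O5 has covered 11% of the way to its product bond order. Along the rest of the chain the calculation finds a bond order of 1.58 for C2-O5, a bond order of 1.22 for C3-C2 and a bond order of 2.21 for C8-N9. This is an early transition state.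

The charges are given here for two points of the path. The oxygen has -0.51 e on O5 at the reactant end of the path and -0.51 e on O5 at the transition state. The carbon it attacks has 0.17 e on C8 at the reactant end of the path and 0.21 e on C8 at the transition state.

How high, then, is the climb to this saddle point, and where does the step end? Throughout, the level is ωB97M-V/def2-TZVP//B3LYP-D3(BJ)/def2-SVP in the gas phase, the energies are given in electronic energy and a barrier is counted from the minimum at the reactant end of the path, unless something else is named. The calculation assigns the step a barrier that comes to 0.8 kcal/mol in electronic energy above the minimum at the reactant end of the path at ωB97M-V/def2-TZVP//B3LYP-D3(BJ)/def2-SVP in the gas phase. The path closes with a -44.3 kcal/mol reaction energy in electronic energy between the minima at the two ends of the path at ωB97M-V/def2-TZVP//B3LYP-D3(BJ)/def2-SVP in the gas phase.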